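Student: Can you take me through this step, `c1c([C@H](NC(c2no[c:6]([cH:3]2)COc2ccc3sc(C)nc3c2)=O)C(=O)OC)cccc1.[CH3:7]>>COC([C@H](c1ccccc1)NC(=O)C1[C@H:3]([C:6](COc2cc3nc(C)sc3cc2)ON=1)[CH3:7])=O`, and tell me what it costs?

Tutor: Gladly. Begin with the atoms that carry labels. C3 is a ring carbon bearing one hydrogen. One of its ring neighbours holds the carboxamide, and the other is C6. C6 is bonded to the ring oxygen and carries the aryloxymethyl arm. C7 is the carbon of the methyl radical. One bond forms, C3-C7, and C3-C6 drops to a single bond. In the product, C3 carries its hydrogen and the methyl group, while C6 carries the unpaired electron.

What happens here is an addition of a small carbon radical to a ring carbon of a five-membered aromatic ring.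

What could one foresee from the drawing? The forecaster reasoned that the ring had only weak stabilisation to give up, and that this should ease the addition. The forecaster expected the lone pair on the ring oxygen to give the radical at C6 some help. It argued that this radical could not delocalise into the carbon-nitrogen double bond, and that this would offset part of the ease. The forecaster thought the neighbouring carboxamide would help slightly by lowering the acceptor orbitals. The transition state should be early, with a long forming bond and C3 only slightly pyramidalised.

Now, how long are the bonds at the transition state? The computed saddle point has C3-C7 measuring 2.15 Å in the transition structure, set against C3-C7 measuring 1.54 Å at the path's end. The blind guess of 2.27 Å for C3-C7 at the saddle proved 0.12 Å too long. Within the ring, the computation returns a C3-C6 separation of 1.35 Å at the reactant end, C3-C6 measuring 1.38 Å at the transition state and C3-C6 measuring 1.49 Å at the path's end.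

What about the cost? The zero is the separate molecules, in gas-phase electronic energy. Energies and coordinates are those of OrbMol v2 (a neural network potential). The addition faces a barrier of 8.6 kcal/mol. On the height of the step, the blind guess of 9.5 kcal/mol for the barrier turned out 0.9 kcal/mol too high. As for the products, the step has a reaction energy that comes to -17.2 kcal/mol between the separated, relaxed molecules of the two sides. A single starting conformer lies behind the barrier. The potential stands in for ωB97M-V in def2-TZVPD. The energy of the separated reactants was raised by four tenths of a kcal/mol, a shift fitted to DFT on like steps.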